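On seeing the two structures, the forecaster thought of a fragmentation in which two hydrogens change hands while a carbon-carbon bond gives way. The molecules are `C=NN` and `C=C(C)CO`, and the step as drawn is `C=[C:11](C)[CH2:1][OH:7].[NH2:9][N:8]=[CH2:5]>>[O:7]=[CH2:1].C=[CH:11]C.[NH+:8](=[CH2:5])[NH-:9]`. The hydroxyl hydrogen H7 leaves O7 and goes to N8. The amino hydrogen H9 leaves N9 and goes to C11. The bond C1-C11 breaks, which sets C1 and O7 free as `C=O` and leaves C11 in `C=CC`. What remains of the nitrogen compound is `[CH2:5]=[NH+:8][NH-:9]`, drawn with a positive charge on N8 and a negative one on N9.

The forecaster reasoned that three bonds break while only two form. It reasoned that the electrons would have to travel round a wide and floppy array of atoms, so the saddle point should be demanding to reach. The forecaster argued that the charge-separated product has nothing to steady it in the gas phase, so the step should cost energy overall. To the forecaster the methyl group on C11 and the basic lone pair on N8 were helps that would count for little against this. A high barrier was therefore expected. The forecaster inferred that an energy-costing step, with charge separation that should appear only when the bonds are far gone, would have a saddle point looking like the products. It pictured H7 as largely gone from O7, and it expected the new bond from C11 to H9 to be a good way toward its final length.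

Now to the computed structure. For naming, partner A is `[CH2:5]=[N:8][NH2:9]`, which bears H9, C5, N8 and N9, and partner B is `C=[C:11](C)[CH2:1][OH:7]`, which bears C1, O7, H7 and C11. The hydroxyl bond starts with an O7-H7 distance of 0.98 Å at the reactant end of the path, and the optimised saddle point has an O7-H7 distance of 1.40 Å at the transition state. On this length, the forecast of 1.25 Å for O7-H7 was 0.15 Å too short, which counts as a hit. The receiving side shows an H7-N8 distance of 1.14 Å, against an H7-N8 distance of 1.04 Å at the product end of the path. The other hydrogen sits between N9 and C11, with an N9-H9 distance of 1.37 Å at the transition state and a C11-H9 distance of 1.33 Å. The forecast of 1.35 Å for C11-H9 was 0.02 Å too long, which counts as a hit. The carbon-carbon bond goes from a C1-C11 distance of 1.52 Å at the reactant end of the path to a C1-C11 distance of 2.02 Å at the transition state.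

How far has each bond come? For what comes next, the charges are IAO charges and the bond orders are of Wiberg's kind, in the IAO basis, at B3LYP-D3(BJ)/def2-SVP. For the hydroxyl hydrogen, O7-H7 has made 72% of its change in bond order at the transition state, and H7-N8 has made 72% of its change in bond order. For the amino hydrogen, N9-H9 has made 55% of its change in bond order, and C11-H9 has made 49% of its change in bond order. For the carbon skeleton, C1-C11 has made 59% of its change in bond order. Over the whole set, the several forming and breaking bonds have made 61% of their change in bond order on average. As to where the saddle point lies, the blind forecast that the transition state would be late holds: this is a late transition state.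

What moves at the top of the hill? The vibration there has a single imaginary frequency of 1393i cm-1. Within it, N9-H9 makes up 44% of the stretching of the several forming and breaking bonds in the imaginary mode, and C11-H9 makes up 42% of the stretching of the several forming and breaking bonds in the imaginary mode.

Then the energies: energies are given in electronic energy at ωB97M-V/def2-TZVP//B3LYP-D3(BJ)/def2-SVP in the gas phase, unless something else is named, and a barrier is counted from the separated molecules. The products lie at a 44.8 kcal/mol reaction energy in electronic energy between the separate, relaxed molecules of the two sides at ωB97M-V/def2-TZVP//B3LYP-D3(BJ)/def2-SVP in the gas phase. The cost of bending the two molecules into shape is known at the level of the geometry: the 40.7 kcal/mol of electronic energy to distort partner A, the 98.6 kcal/mol of electronic energy to distort partner B and the electronic interaction energy of -85.6 kcal/mol between them add up to the barrier of 53.7 kcal/mol in electronic energy above the separated molecules at B3LYP-D3(BJ)/def2-SVP in the gas phase. With the larger basis set one functional yields a barrier of 67.6 kcal/mol in electronic energy above the separated molecules at M06-2X/def2-TZVP//B3LYP-D3(BJ)/def2-SVP in the gas phase. The reference functional yields a barrier of 68.2 kcal/mol in electronic energy above the separated molecules at ωB97M-V/def2-TZVP//B3LYP-D3(BJ)/def2-SVP in the gas phase. Regarding the height, the blind forecast of 52.0 kcal/mol for the barrier in electronic energy above the separated molecules at ωB97M-V/def2-TZVP//B3LYP-D3(BJ)/def2-SVP in the gas phase was 16.2 kcal/mol too low.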